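Notes to myself: one saddle point, several barriers. In `O=[C:9]=[CH:3]Cl`, C3 carries the chlorine and a hydrogen, and C9 next to it is the central carbon of the ketene. In `CC(C(C)C)=[C:2]=[O:6]`, the central carbon C2 holds O6, and the carbon on its other side carries a methyl and an isopropyl group. On the right stands `C/C(C(C)C)=[C:2]1/[C@H:3](Cl)[C:9](=O)[O:6]1`. The product holds a four-membered ring. Two bonds form, C3-C2 and C9-O6, while C3-C9 and C2-O6 each drop to a single bond. The methyl and isopropyl groups end up on an alkene carbon outside the ring, double-bonded to C2.

As drawn, from left to right, this step is a [2+2] cycloaddition of two ketenes to a 4-alkylidene beta-lactone (the diketene type).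

From the structures, one would expect C3 to attack C2 and O6 to close onto C9. The forecaster reasoned that the chlorine should make C9 a good acceptor for O6. It reasoned that the same chlorine should weaken C3 as the attacking carbon. The forecaster thought that the methyl and isopropyl groups should obstruct the approach to C2. Both effects should raise the barrier. The forecaster reasoned that two new sigma bonds should replace two cumulated double bonds. The four-membered ring should cost energy, but the forecaster judged the step to release energy on balance. The alkyl groups on the alkene should add stability.

To put a number on any of this I need a convention: unless something else is named, an energy here is an electronic energy at ωB97M-V/def2-TZVP on geometries from B3LYP-D3(BJ)/def2-SVP in the gas phase, and a barrier is counted from the separated molecules. For this saddle point the calculation gives a barrier in electronic energy above the separated molecules at ωB97M-V/def2-TZVP//B3LYP-D3(BJ)/def2-SVP in the gas phase that comes to 19.9 kcal/mol. On the height of the climb: the blind forecast of 22.0 kcal/mol for the barrier in electronic energy above the separated molecules at ωB97M-V/def2-TZVP//B3LYP-D3(BJ)/def2-SVP in the gas phase was 2.1 kcal/mol too high. Across the whole step the calculation has a reaction energy of -37.2 kcal/mol in electronic energy between the separate, relaxed molecules of the two sides at ωB97M-V/def2-TZVP//B3LYP-D3(BJ)/def2-SVP in the gas phase. The blind forecast of -31.0 kcal/mol for the reaction energy in electronic energy between the separate, relaxed molecules of the two sides at ωB97M-V/def2-TZVP//B3LYP-D3(BJ)/def2-SVP in the gas phase was 6.2 kcal/mol too high.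

Now the starting point of the count. There is a second zero to count from. With that one, the same saddle point has a barrier in electronic energy above the complex of the two partners at ωB97M-V/def2-TZVP//B3LYP-D3(BJ)/def2-SVP in the gas phase that comes to 23.9 kcal/mol. The same pair of zeros can also be compared at the level of the geometries. Counted from the complex of the two partners the barrier in electronic energy at B3LYP-D3(BJ)/def2-SVP in the gas phase is 6.0 kcal/mol higher than counted from the separated molecules. The depth of the complex is no sharp number here: in a double-zeta basis close partners borrow each other's basis functions, and that lowers both the complex and the transition state by a few kcal/mol against the separated molecules.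

Next comes the level of theory, with the structures held still. With the saddle point and the minima on both sides kept as optimised at B3LYP-D3(BJ)/def2-SVP, the barrier in electronic energy above the separated molecules in the gas phase comes to 16.8 kcal/mol at B3LYP-D3(BJ)/def2-SVP, 16.6 kcal/mol at PBE0-D3(BJ)/def2-TZVP, 20.4 kcal/mol at ωB97X-D/def2-SVP, 22.2 kcal/mol at ωB97X-D/def2-TZVP and 19.9 kcal/mol at ωB97M-V/def2-TZVP. Set against the geometry's own level, in electronic energy in the gas phase, the change from B3LYP-D3(BJ)/def2-SVP to PBE0-D3(BJ)/def2-TZVP//B3LYP-D3(BJ)/def2-SVP moves the barrier, counted from the separated molecules, by 0.2 kcal/mol, which counts as about the same. The second comparison runs the same way: in electronic energy in the gas phase, the change from B3LYP-D3(BJ)/def2-SVP to ωB97X-D/def2-SVP//B3LYP-D3(BJ)/def2-SVP raises the barrier, counted from the separated molecules, by 3.6 kcal/mol. Finally, in electronic energy in the gas phase, the change from B3LYP-D3(BJ)/def2-SVP to ωB97X-D/def2-TZVP//B3LYP-D3(BJ)/def2-SVP raises the barrier, counted from the separated molecules, by 5.4 kcal/mol.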